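`CC[N+:8](=[CH2:2])[O-:3].COC(=O)OC[C:6]#[CH:5]>>CC[N:8]1[CH2:2][CH:5]=[C:6](COC(=O)OC)[O:3]1`

`CC[N+:8](=[CH2:2])[O-:3].CCOC[C:6]#[CH:5]>>CCOC[C:6]1=[CH:5][CH2:2][N:8](CC)[O:3]1`

Read from left to right, both reactions drawn here are of one class: each is a 1,3-dipolar cycloaddition of a nitrone to an alkyne.

The single change between the two structures lies on the alkyne: a methoxycarbonyloxy group in the methoxycarbonyloxy member, an ethoxy group in the ethoxy member. Each group is attached through its oxygen to a methylene carbon, and that methylene is bonded to C6, the inner alkyne carbon, which takes up a new bond in the cycloaddition. The changed group therefore stands one carbon away from the reacting atoms, on no atom of the new ring. The alkyne of the methoxycarbonyloxy member is a carbonate, that of the ethoxy member an ether; both alkynes end in C5, which bears a hydrogen. The nitrone is the same molecule in both members: C2 is a methylene carbon doubly bonded to N8, N8 carries an ethyl group and a positive formal charge, and O3 carries a negative one. In both members two bonds form, C2-C5 and O3-C6, and none breaks. C2-N8 drops to a single bond, and C5-C6 drops to a double bond. Each product is a neutral five-membered ring of N8, C2, C5, C6 and O3, with the ethyl group on N8 and the changed group, still on its methylene, at C6.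

No structure is optimised anew for either level: the geometries are those of B3LYP-D3(BJ)/def2-SVP; the two barriers have the same kind of zero: the separated molecules; electronic energy and the gas phase apply to every barrier here; gaps of 1.0 kcal/mol or less are left uncalled. The barriers at B3LYP-D3(BJ)/def2-SVP are 4.0 kcal/mol for the methoxycarbonyloxy member and 7.0 kcal/mol for the ethoxy member; between the two lies a gap of 3.0 kcal/mol, the methoxycarbonyloxy member being the lower. The methoxycarbonyloxy member comes to a barrier of 9.6 kcal/mol at ωB97M-V/def2-TZVP, the ethoxy member to one of 12.5 kcal/mol; the gap is 2.9 kcal/mol, and the lower barrier is the methoxycarbonyloxy member's. Between B3LYP-D3(BJ)/def2-SVP and ωB97M-V/def2-TZVP the two barriers move by +5.6 kcal/mol (the methoxycarbonyloxy member) and +5.5 kcal/mol (the ethoxy member); the gap, the ethoxy member's barrier less the methoxycarbonyloxy member's, goes from +3.0 kcal/mol to +2.9 kcal/mol: a move of 0.1 kcal/mol. For the 258 pairs counted in this class, which 264 reactions make up, a barrier's move has a median size of 4.9 kcal/mol, a gap's move one of 0.5 kcal/mol, and eight of ten gaps move by no more than 1.0 kcal/mol; counted over the 180 pairs whose gap is called at B3LYP-D3(BJ)/def2-SVP: the same order at ωB97M-V/def2-TZVP in 148, the other order in 1, too close to call in 31; this pair is among those counted. When a further pair of the class is taken up, the gap at B3LYP-D3(BJ)/def2-SVP carries over to ωB97M-V/def2-TZVP as it is, within 1.0 kcal/mol in eight cases of ten; a single barrier is another matter: its median move, 4.9 kcal/mol, is at least twice the gap's, 0.5 kcal/mol; what is counted is what the change of level does to a pair's gap, not the error of either level. This pair's own move of the gap, 0.1 kcal/mol, lies within the 1.0 kcal/mol that covers eight cases of ten; and the order stands: the lower barrier is the methoxycarbonyloxy member's at B3LYP-D3(BJ)/def2-SVP and at ωB97M-V/def2-TZVP.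

How often such an estimate holds was counted on some computed cases of the class; for further cases it may hold less often.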